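Bonds to make and break in `C1CC([C:9](=[CH2:1])/[CH:7]=[CH:4]\[CH3:5])C1>>C1CC(/[C:9]([CH3:1])=[CH:7]/[CH:4]=[CH2:5])C1`: H5-C1 forms and H5-C5 breaks. Those two are the only bonds that appear or vanish outright, and one hydrogen, H5, passes from C5 to C1.

Now walk along the reactant, `[CH2:1]=[C:9](/[CH:7]=[CH:4]\[CH3:5])C1CCC1`. C5 is a methyl carbon on C4. C4 is double-bonded to C7, and C7 is joined by a single bond to C9. C9 is double-bonded to the methylene end C1 and also carries the four-membered carbon ring. So C5, C4, C7, C9 and C1 make one open chain, a diene with a methyl group on one end. As drawn, C5 and C9 stand cis across the C4-C7 double bond.

Next, the valence bookkeeping along that chain, which is a count on the drawn structures and says nothing about timing. Take H5 off C5 and C5 needs another bond, so C5-C4 rises to a double bond. C4 has to give up a bond for that, so C4-C7 drops to a single bond. C7 now has a valence to spare, so C7-C9 rises to a double bond. C9 pays for it, so C9-C1 drops to a single bond, and C1 has the open valence that takes up H5.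

The product, `[CH2:5]=[CH:4]/[CH:7]=[C:9](\[CH3:1])C1CCC1`, is again a diene, with the chain's roles swapped. C1 is the methyl carbon, now on C9, and C5 is the methylene end on C4. C1 and C4 stand cis across the C7-C9 double bond. The four-membered ring stays on C9 with all its bonds untouched.

Open question: how high is the saddle point between these two structures?

Energies are electronic, at B3LYP-D3(BJ)/def2-SVP; the barrier is counted from the minimum at the reactant end of the path; each number in a solvent rests on single points at the gas-phase geometries and is set against the gas phase; 0.5 kcal/mol or less counts as about the same. For H5 passing from C5 to C1 the calculation gives a barrier of 33.3 kcal/mol in the gas phase. In acetonitrile the conductor-like model lowers the barrier by 0.1 kcal/mol and SMD lowers it by 0.3 kcal/mol: both count as about the same as in the gas phase. In toluene the conductor-like model lowers the barrier by 0.1 kcal/mol and SMD lowers it by 0.2 kcal/mol: both count as about the same as in the gas phase. Acetonitrile and toluene leave the barrier about where the other does, 0.0 kcal/mol apart, both in the conductor-like model. The charges are IAO charges. The named atoms as drawn are the chain carbons C1, C9, C7, C4 and C5 and the hydrogen H5: H5-C1 forms, H5-C5 breaks, C5-C4 rises to a double bond, C7-C9 rises to a double bond, C4-C7 drops to a single bond and C9-C1 drops to a single bond. Signs aside, the named atoms bear about as much charge at the transition state as at the reactant end of the path. Take 100 steps computed alike whose named atoms bear about as much charge, signs aside, at the transition state: acetonitrile in the conductor-like model lowers the barrier in 51 of them, leaves it about the same in 33 and raises it in 16; this step is among the 33 with about the same barrier; in SMD acetonitrile leaves this step's barrier about the same.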